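Of the bonds to be made and broken in `CO[C:6](=[O:4])[N-:8][N+:5]#[C:2]c1ccc(C(C)=O)cc1>>CO[c:6]1[o:4][c:2](-c2ccc(C(C)=O)cc2)[n:5][n:8]1`, C2-O4 is the one to be made. As drawn, from left to right, this step is a ring closure of an N-acyl nitrile imine to a 1,3,4-oxadiazole. The ring closes through the carbonyl oxygen of the alkoxycarbonyl group on nitrogen, not through that group's alkoxy oxygen.

What is the molecule on the left? It is an open chain running from C2 through N5 and N8 to C6. C2 is triply bonded to N5, which bears a formal positive charge. N8 bears a formal negative charge and is singly bonded to both N5 and C6. The molecule as a whole is neutral.

What sits at the two carbon ends of that chain? C2 carries a benzene ring, with an acetyl group para to the ring carbon attached to C2. C6 carries a methoxy group and is doubly bonded to O4. None of C2, N5, N8 and C6 bears a hydrogen.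

What is the molecule on the right? It is a five-membered ring of O4, C2, N5, N8 and C6, with O4 between the two carbons. N5 and N8 carry no formal charge in it.

What becomes of the bonds around C2-O4? No bond is drawn as broken. Written in a Kekulé form of the ring, C6-O4 drops to a single bond and N8-C6 rises to a double bond. In that same form, C2-N5 is drawn double, against triple on the left.

Every structure stays as optimised in the gas phase; a solvent model changes the energy alone; every barrier here is an electronic energy at B3LYP-D3(BJ)/def2-SVP; barriers are heights above the reactant at its lowest located minimum. In the gas phase this step's barrier is 11.2 kcal/mol; in a conductor-like polarizable continuum model of acetonitrile it is 13.1 kcal/mol; the shift with the change of medium is +1.9 kcal/mol. Across the 134 steps counted in this class, the median of the shifts is +1.5 kcal/mol, and +0.6 kcal/mol to +1.9 kcal/mol is the span of eight in ten; this step is one of the counted; it lies at the upper edge of that span. For a further step that belongs to this class, to get the barrier in the conductor-like model of acetonitrile, add 1.5 kcal/mol to the one in the gas phase, the margin being 0.9 kcal/mol (so far does the span reach from its median); the margin tells how well the one medium's barrier can stand in for the other's, nothing on the continuum model's accuracy; at 0.9 kcal/mol the margin is over half of the median's 1.5 kcal/mol: the rule says which way the barrier shifts rather than how far. On the present step 11.2 kcal/mol plus 1.5 kcal/mol comes out at 12.7 kcal/mol; computed in the conductor-like model of acetonitrile, the barrier is 13.1 kcal/mol, and that leaves 0.4 kcal/mol, inside the margin; the barrier in the gas phase, left as it is, lies 1.9 kcal/mol from the value computed in the conductor-like model of acetonitrile.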